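`C[C:2](=O)[O:1]/[CH:6]=[N:5]/c1ccc(C(F)(F)F)cc1`

Let us start with what the drawing gives us. C2 is the carbonyl carbon of an acetyl group, and it sits on O1. O1 is joined to C6, a carbon carrying one hydrogen, and C6 is double-bonded to N5. N5 bears a phenyl ring with a trifluoromethyl group at the para position. Here is the step as drawn: `C[C:2](=O)[O:1]/[CH:6]=[N:5]/c1ccc(C(F)(F)F)cc1>>C[C:2](=O)[N:5](c1ccc(C(F)(F)F)cc1)[CH:6]=[O:1]`.

As drawn, from left to right, this step is a Mumm rearrangement.

Reading across the arrow, we see the acetyl group leave O1 and arrive on N5: N5-C2 forms and O1-C2 breaks. C6 stays in place and ends as a formyl carbon. C6-O1 rises to a double bond, and C6-N5 drops to a single bond. N5 now carries three carbons: C2, C6 and the ring carbon.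

We have three questions for the board. How high is the saddle point of this step? How far does that number differ from level to level? And what energy separates the two sides?

The saddle point and the minima on both sides are optimised at B3LYP-D3(BJ)/def2-SVP, and every other level here is a single point on those geometries. The level is B3LYP-D3(BJ)/def2-SVP in the gas phase and the energies are given in electronic energy, unless something else is named; a barrier is counted from the reactant at its lowest located minimum. We begin at the geometry's own level, where the calculation gives a 22.5 kcal/mol barrier in electronic energy above the reactant at its lowest located minimum at B3LYP-D3(BJ)/def2-SVP in the gas phase. The first single point gives a 24.5 kcal/mol barrier in electronic energy above the reactant at its lowest located minimum at B3LYP/def2-SVP//B3LYP-D3(BJ)/def2-SVP in the gas phase. Our second single point comes out as a 23.0 kcal/mol barrier in electronic energy above the reactant at its lowest located minimum at PBE0-D3(BJ)/def2-SVP//B3LYP-D3(BJ)/def2-SVP in the gas phase.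

Now we turn to the two ends of the step. Here the geometry's own level has a -12.4 kcal/mol reaction energy in electronic energy between the separate, relaxed molecules of the two sides at B3LYP-D3(BJ)/def2-SVP in the gas phase. The first single point gives a -9.0 kcal/mol reaction energy in electronic energy between the separate, relaxed molecules of the two sides at B3LYP/def2-SVP//B3LYP-D3(BJ)/def2-SVP in the gas phase. From the second single point we get a -13.0 kcal/mol reaction energy in electronic energy between the separate, relaxed molecules of the two sides at PBE0-D3(BJ)/def2-SVP//B3LYP-D3(BJ)/def2-SVP in the gas phase.

That leaves the barrier shifts, taken in the same order of levels. At B3LYP-D3(BJ)/def2-SVP, in electronic energy, the D3(BJ) dispersion term lowers the barrier, counted from the reactant at its lowest located minimum, by 1.9 kcal/mol. Set against B3LYP-D3(BJ)/def2-SVP, PBE0-D3(BJ)/def2-SVP//B3LYP-D3(BJ)/def2-SVP moves the barrier, counted from the reactant at its lowest located minimum, by 0.5 kcal/mol, which counts as about the same, both in electronic energy in the gas phase.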